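Let us put two reactions up on the board, the first reaction as `O=C(O)O[C:12](O)=[O:9].C=[CH2:6]>>C=[CH:6][C:12](O)(OC(=O)O)[OH:9]` and the second reaction as `C[C:4](O)=[O:1].O[CH:8]=[CH2:5]>>C[C@@:4]1(O)[O:1][CH2:5][C@H:8]1O`. We read each drawing from left to right, one atom at a time, and we keep the two apart until both are read.

We begin with the first reaction. What goes in? On the left of its arrow stand two molecules. One is an anhydride of carbonic acid: two carbonyl carbons, each bearing a hydroxyl group, joined through one bridging oxygen. The other is ethene, with its carbon-carbon double bond and four carbon-hydrogen bonds. One carbonyl group of the anhydride takes part, with C12 as its carbon and O9 as its oxygen. The other carbonyl group and its hydroxyl group stay as they are drawn and travel along on the bridging oxygen. On the ethene we mark one carbon, C6, and call one hydrogen on it H6.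

Now we follow the labels across the arrow. C12-C6 forms: a new carbon-carbon bond joins the two molecules. O9-H6 forms too, and O9 is a hydroxyl oxygen on the right. C6-H6 breaks. C12-O9 drops to a single bond. Two bonds form and one breaks, and the fourth change is the loss of the carbonyl double bond. The ethene's own double bond stays in place, and the two carbons of the ethene are now a vinyl group on C12. C12 has three neighbours on the left and four on the right: C6, O9, the oxygen of its old hydroxyl group and the bridging oxygen. One carbon now holds two hydroxyl groups. Counting hydroxyl groups across the whole drawing gives two on the left and three on the right, and one molecule stands where two stood. H6 starts on carbon and ends on oxygen, and at the transition state the reacting atoms C12, C6, H6 and O9 form a ring of four atoms.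

Each barrier is counted from the separated molecules; all stand at ωB97M-V/def2-TZVP on geometries from B3LYP-D3(BJ)/def2-SVP in the gas phase. Temperature 298.15 K; zero-point and thermal terms from a frequency calculation at B3LYP-D3(BJ)/def2-SVP. The first reaction's barrier in kcal/mol: electronic energy 73.7; with zero-point energy 71.5; enthalpy 70.9; free energy (harmonic, 1 atm) 82.1; free energy (low modes after Grimme, 1 M) 80.6.

Turning to the second reaction, what stands on the left of the arrow is acetic acid and vinyl alcohol. The acid has a methyl group on the carboxyl carbon C4, a hydroxyl group on the same carbon, and the carbonyl oxygen O1. The vinyl alcohol has a carbon-carbon double bond between C8, which bears the hydroxyl group, and C5, a terminal methylene carbon. So each molecule brings one double bond to the reaction, a carbon-oxygen one and a carbon-carbon one.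

Across the arrow, C4-C8 forms and O1-C5 forms. These are the two new bonds, and they tie the molecules to each other at both ends of each double bond. C4-O1 drops to a single bond, and C8-C5 drops to a single bond. Every atom keeps each neighbour it had, and each of the four named atoms gains one. The hydrogens stay on the atoms that carry them on the left: three on the methyl group, two on C5, one on C8 and one on each hydroxyl oxygen. On the right stands a four-membered ring, with C4, O1, C5 and C8 in that order around it. C4 carries the methyl group and a hydroxyl group, C8 carries the other hydroxyl group and one hydrogen, and C5 is a ring methylene. The drawing marks C4 and C8 as stereocentres, which the left side lacks. Both double bonds of the left side are gone, and the count of hydroxyl groups is two on each side. At the transition state the reacting atoms form a ring of four atoms here as well.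

The second reaction's barrier in kcal/mol: electronic energy 71.0; with zero-point energy 71.2; enthalpy 70.5; free energy (harmonic, 1 atm) 83.8; free energy (low modes after Grimme, 1 M) 81.8.

Each drawing has two species to the left of its arrow and one to the right of it. From 1 atm to 1 M both free-energy barriers fall by 1.9 kcal/mol at 298.15 K (RT ln 24.46): in each reaction two molecules become one saddle point. What is left of the last step once the standard state is set aside, +0.4 in the first reaction and -0.1 kcal/mol in the second, is the low modes' treatment after Grimme.

Now we set the two drawings next to each other, leaving the labels aside. Where are they alike? In each, a carbonyl carbon of one molecule picks up a new carbon-carbon bond to an alkene carbon of the other. In each, the carbonyl oxygen picks up a new bond from the same alkene partner, the carbonyl double bond is gone on the right, and the carbonyl carbon has four neighbours. In each, the reacting atoms close a ring of four. In the first reaction the new partner of the carbonyl oxygen is a hydrogen, taken from the ethene; in the second reaction it is the other alkene carbon. The alkene unit of the first reaction keeps its double bond, and that of the second reaction gives it up. The product of the first reaction is an open chain, and the product of the second reaction is a ring. Much else differs as well: the anhydride brings five oxygens and two carbonyl groups, the acid two oxygens and one carbonyl group; the ethene bears hydrogens alone, the vinyl alcohol a hydroxyl group; and a methyl group appears in the second reaction alone.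

With the hydrogen shift of the ethene and the ring closure of the acid on one board, in the first reaction a hydrogen is among the atoms whose bonds form or break, in the second reaction none is; both start from two molecules and end as one; the two are paired because their electronic barriers lie within 5.0 kcal/mol, their heavy atoms within three, they share no molecule and are not of one class. In electronic energy the first reaction's barrier is the higher by 2.7 kcal/mol; in free energy (low modes after Grimme, 1 M) the second reaction's is, by 1.2 kcal/mol: the order has turned round. Zero-point energy gives -2.4, the step to enthalpy +0.1, the step to free energy -2.1 and the last step +0.5 kcal/mol to the first reaction's barrier less the second's: in sum -3.9 kcal/mol, from +2.7 kcal/mol in electronic energy to -1.2 kcal/mol in free energy (low modes after Grimme, 1 M); a plus raises the first reaction's barrier against the second's. No other step moves the gap as far as zero-point energy does; in 57 of every 100 pairs of this kind (a hydrogen at the changing bonds in one reaction alone; both from two molecules to one) drawn as this one is, computed alike, in which one step leads at all, the same step leads. Adding zero-point energy moves the first reaction's barrier by -2.2 and the second reaction's by +0.2 kcal/mol: the first reaction's step is the lower by 2.4 kcal/mol.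

C6-H6 sits on the ethene, on the very carbon that bonds to C12. Above 2,500 cm-1 the first reaction has six modes in the two separate molecules and five at the saddle point, the second eight and eight; in both the first count equals the number of bonds to hydrogen atoms; C6-H6, the one bond to hydrogen that breaks in the first reaction, stands beside one such mode that is missing at its saddle point; the second reaction has no bond to hydrogen that breaks and keeps every such mode. With the bonds to hydrogen on one side of the board and everything else on the other, the modes above 2,500 cm-1 move the first reaction's barrier by -4.6 and the second's by -0.2 kcal/mol: the first reaction's part is the lower by 4.4 kcal/mol; all other modes together move the first's by +2.4 and the second's by +0.4 kcal/mol. For our own pair of a hydrogen shift and a ring closure, in this pair, as in 67 of 100 of its kind, the lower zero-point step is that of the reaction with a hydrogen among the atoms whose bonds form or break; here every pair of the kind is counted, whichever step leads, and only the two zero-point steps are compared. In the first reaction one stretch of a bond to hydrogen, a mode above 2,500 cm-1, is there in the two separate molecules and not at the saddle point: that of the bond that breaks; its zero-point energy comes off the barrier; the modes above 2,500 cm-1 put 4.4 kcal/mol between the two zero-point steps, and all other modes together take back 2.0 kcal/mol of it.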